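`C[C:6](F)=[C:5]=O.C1C[CH:3]=[CH:2]1`

A methyl group and a fluorine atom sit on C6 of the ketene `C[C:6](F)=[C:5]=O`, and C5 beside it carries a doubly bonded oxygen atom as its one substituent. In the alkene `C1C[CH:3]=[CH:2]1`, C2 and C3 each bear one hydrogen atom and one methylene group. The two methylene groups are bonded to each other, and with C2 and C3 they make up a four-membered ring that contains the double bond. The step as drawn is `C[C:6](F)=[C:5]=O.C1C[CH:3]=[CH:2]1>>C[C@@:6]1(F)[C:5](=O)[C@@H:2]2CC[C@H:3]12`. The step drawn here, read from left to right, is a [2+2] cycloaddition of a ketene with an alkene to a cyclobutanone. Four bonds change between the labelled atoms. C6-C3 forms and joins the carbon bearing methyl and fluorine to one alkene carbon. C5-C2 forms and joins the carbonyl carbon to the other alkene carbon. C6-C5 drops to a single bond, and C2-C3 drops to a single bond. No bond breaks in the drawn reaction, and every atom of both reactants appears in the one product. The carbon-oxygen double bond at C5 stands on both sides of the reaction. The product holds a new four-membered ring of C6, C5, C2 and C3, and this ring shares the C2-C3 bond with the ring of the alkene. In it, C6 bears the methyl group and the fluorine atom, C5 is a ketone carbon, and C2 and C3 each bear one hydrogen atom. C6, C2 and C3 are drawn with defined configuration. The geometries come from B3LYP-D3(BJ)/def2-SVP; the barriers, electronic energies in the gas phase, count from the separated molecules. At B3LYP-D3(BJ)/def2-SVP this step's barrier is 8.0 kcal/mol, at ωB97M-V/def2-TZVP 14.3 kcal/mol: a move by +6.3 kcal/mol. That move has a median of +5.5 kcal/mol in its class (86 steps computed alike) and runs from +4.8 kcal/mol to +6.7 kcal/mol in eight of ten: this step lies inside that span. The barrier at B3LYP-D3(BJ)/def2-SVP with the class's median added came within 1.2 kcal/mol of the barrier at ωB97M-V/def2-TZVP in eight of ten or more of these steps: allow for as much on a next step of the class. On this step itself 8.0 kcal/mol with the median added gives 13.5 kcal/mol, 0.8 kcal/mol from the 14.3 kcal/mol at ωB97M-V/def2-TZVP: within that allowance.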